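Look at what sits on the reacting atoms in `[CH:5]#[N+:1][S-:9].c1cc([C:7]2=[CH:4]CCC2)ccn1>>c1cc([C@@:7]23CCC[C@@H:4]2[S:9][N:1]=[CH:5]3)ccn1`. On the left stands `[CH:5]#[N+:1][S-:9]`, a nitrile sulfide and a chain of three heavy atoms: C5 carries one hydrogen and is triple-bonded to N1, N1 stands in the middle with a formal positive charge, and S9 is the end with a formal negative charge. Its partner is `[CH:4]1=[C:7](c2ccncc2)CCC1`, a cyclopentene with a pyridyl group on one alkene carbon, attached through the ring carbon opposite that group's nitrogen. The two alkene carbons carry different things. C7 bears the pyridyl group and a ring methylene and has no hydrogen, while C4 bears one hydrogen and the other ring methylene.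

Now read across to the product, `[CH:5]1=[N:1][S:9][C@H:4]2CCC[C@@:7]12c1ccncc1`. There C5 is bonded to C7, and S9 is bonded to C4. The hydrogen-bearing carbon of the chain has therefore landed on the alkene carbon with the pyridyl group, and the sulfur end on the alkene carbon with the hydrogen. C7 ends up with four carbon neighbours: the pyridyl group, C5, C4 and its ring methylene. C4 keeps its hydrogen and takes on sulfur. N1 and S9 stay bonded to each other. Counting the rings of the product as drawn, a new five-membered ring of one sulfur, one nitrogen and three carbons shares one carbon-carbon bond with the old five-membered carbocycle. The formal charges of the chain are gone in the product, and so is the alkene. Both ends of the chain are used in the same step, one on each alkene carbon. What is left to ask is how high the barrier to this ring closure is.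

Energies are electronic, at B3LYP-D3(BJ)/def2-SVP; the barrier is counted from the complex of the two partners; each number in a solvent rests on single points at the gas-phase geometries and is set against the gas phase; 0.5 kcal/mol or less counts as about the same. For this ring closure the calculation finds a barrier of 11.6 kcal/mol in the gas phase. In acetonitrile the conductor-like model lowers the barrier by 0.1 kcal/mol and SMD lowers it by 0.1 kcal/mol: both count as about the same as in the gas phase. In toluene the conductor-like model leaves the barrier unchanged to the tenth of a kcal/mol and SMD raises it by 0.3 kcal/mol: both count as about the same as in the gas phase. In the conductor-like model the barrier comes out about the same in acetonitrile and in toluene: 0.1 kcal/mol apart. The charges are IAO charges. The labelled atoms are C5, N1 and S9 of the chain and C7 and C4 of the alkene as drawn: C5-C7 and S9-C4 form, C5-N1 drops to a double bond, and C7-C4 drops to a single bond. At the transition state the labelled atoms bear about as much charge, signs aside, as at the reactant end of the path. In every 100 steps computed alike whose labelled atoms bear about as much charge, signs aside, at the transition state, acetonitrile in the conductor-like model lowers the barrier in 46, raises it in 18 and leaves it about the same in 36: this step belongs to the 36 with about the same barrier; in SMD acetonitrile leaves this step's barrier about the same.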